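Which bonds change when this cyclobutanone splits into two molecules, and what is the barrier of the step? As drawn in `CC[C:1]1(C)[CH2:4][C:2](=O)[CH2:6]1>>CC[C:1](C)=[CH2:6].O=[C:2]=[CH2:4]`, C1 bears an ethyl group and a methyl group, C2 bears the carbonyl oxygen, and C4 and C6 are methylene carbons. As drawn, from left to right, this step is a [2+2] cycloreversion of a cyclobutanone to a ketene and an alkene. The reactant `CC[C:1]1(C)[CH2:4][C:2](=O)[CH2:6]1` is one molecule with a four-membered ring, in which C4 and C6 each link C1 to C2. Two ring bonds break, C4-C1 and C6-C2, and these two share no atom. In the alkene `[CH2:6]=[C:1](C)CC`, C1-C6 rises to a double bond, with the ethyl and methyl groups on C1 and C6 as the methylene end. In the ketene `[CH2:4]=[C:2]=O`, C4-C2 rises to a double bond, and C2 now bears two double bonds, one to C4 and one to oxygen. The class here is one where one molecule passes through the saddle point; the barriers stand above the reactant at its lowest located minimum, and B3LYP-D3(BJ)/def2-SVP, gas phase, supplied energies, geometries and harmonic frequencies. The zero-point energy is the vibrational energy left at absolute zero; the saddle point's share less the starting point's is added to the electronic barrier. The correction of -1.9 kcal/mol carries this step's electronic barrier, 44.2 kcal/mol, to the barrier with zero-point energy, 42.3 kcal/mol. In the 53 steps counted for this class the median correction is -2.1 kcal/mol, four in five from -2.6 kcal/mol to -1.8 kcal/mol; this step's correction lies inside that range. For a further step of the class: its electronic barrier less 2.1 kcal/mol, margin 0.5 kcal/mol: enough in at least four of five counted steps. Checked on this step itself: 42.1 kcal/mol from the rule, 42.3 kcal/mol from the calculation, a distance of 0.2 kcal/mol, inside the margin.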